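What could the forecaster see? The structures, the bonds that change, the level, the medium and the question. What could it not see? Any number from the calculation. I begin in the same place, with the drawing alone: `CO/[CH:5]=[C:7]([Si](C)(C)C)/[CH:9]=[CH:2]\[CH3:3]>>CO[CH2:5]/[C:7]([Si](C)(C)C)=[CH:9]\[CH:2]=[CH2:3]`.

As drawn, from left to right, this step is a [1,5]-sigmatropic hydrogen shift.

I read the chain atom by atom. C3 is a methyl carbon and carries H3. C3 is bonded to C2. C2 is doubly bonded to C9. C9 is bonded to C7, and C7 carries the trimethylsilyl group. C7 is doubly bonded to C5, and C5 carries the methoxy group. That is the left side. On the right side, the former H3 stands on C5 and C3 is a methylene end. Now I can name the changes. H3-C3 breaks. H3-C5 forms. C3-C2 rises to a double bond, and so does C9-C7. C2-C9 drops to a single bond, and so does C7-C5. The hydrogen travels from one end of the chain to the other. Three questions are open. How long are the two bonds to H3 at the transition state? What does that transition state look like? How high is the climb?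

Now the forecaster's reasoning. The forecaster pictured H3 bridged between C3 and C5. It expected the hydrogen to be nearly equidistant from the two carbons. The forecaster reasoned that the breaking bond should be a touch shorter than the forming bond, because the hydrogen began on a methyl carbon and the receiving carbon began planar. The forecaster judged that the product would give up the enol ether conjugation and keep a conjugated diene. It inferred that the step should be near thermoneutral. The transition state should then lie close to midway. The forecaster thought that the methoxy group would make C5 a slightly better hydrogen acceptor. That should trim the barrier a little. The forecaster argued that the trimethylsilyl group could ease a small positive buildup on the neighbouring carbons. That should trim the barrier again. The forecaster concluded that the barrier should come out a little below that of the plain cis diene.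

I turn to the calculation, bond by bond. H3 starts with an H3-C3 distance of 1.10 Å at the reactant end of the path. Then comes an H3-C3 distance of 1.44 Å at the transition state. The forecast of 1.40 Å for H3-C3 turned out 0.04 Å too short, which counts as a hit. Now the carbon that receives the hydrogen. The optimised structure has an H3-C5 distance of 1.43 Å. For that forming bond, the forecast of 1.46 Å for H3-C5 turned out 0.03 Å too long, which counts as a hit. The product end of the path has an H3-C5 distance of 1.11 Å at the product end of the path.

Next I ask how far each bond has come. By bond order is meant the Wiberg bond order in the IAO basis, by charge the IAO charge, at B3LYP-D3(BJ)/def2-SVP. I take the carbon chain and then the hydrogen. The chain has a bond order of 1.39 for C3-C2 at the transition state and a bond order of 1.46 for C9-C7. Its other two bonds have a bond order of 1.44 for C2-C9 and a bond order of 1.30 for C7-C5. The hydrogen has a bond order of 0.46 for H3-C5 and a bond order of 0.45 for H3-C3. H3-C5 has covered 50% of the way to its product bond order. H3-C3 has covered 53% of the way to its product bond order. The two forming and breaking bonds have made 52% of their change in bond order on average. The blind forecast that the transition state would be central holds: the transition state is central. At the transition state, H3-C3 and H3-C5 are about equally far along. The calculation also has a synchronicity of 0.97 at the transition state. The path has a single stage.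

I check the charges on the moving parts. The hydrogen carries 0.13 e on H3 at the reactant end of the path and 0.12 e on H3 at the transition state. The carbon it departs from carries -0.39 e on C3 at the reactant end of the path and -0.33 e on C3 at the transition state.

One question remains: how high? Energies are given in electronic energy at ωB97M-V/def2-TZVP//B3LYP-D3(BJ)/def2-SVP in the gas phase and a barrier is counted from the minimum at the reactant end of the path, unless something else is named. The step ends with a reaction energy of 5.9 kcal/mol at ωB97M-V/def2-TZVP//B3LYP-D3(BJ)/def2-SVP in the gas phase, in electronic energy, between the minima at the two ends of the path. At this level and between these minima, the step is more uphill than the forecaster's near-thermoneutral guess. The climb comes out as a barrier of 37.7 kcal/mol at ωB97M-V/def2-TZVP//B3LYP-D3(BJ)/def2-SVP in the gas phase, in electronic energy, above the minimum at the reactant end of the path. The blind forecast of 32.0 kcal/mol for the barrier in electronic energy above the minimum at the reactant end of the path at ωB97M-V/def2-TZVP//B3LYP-D3(BJ)/def2-SVP in the gas phase turned out 5.7 kcal/mol too low.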